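In `[CH:2]#[N+:8][CH2-:3].CO[C:5](C)=[CH2:9]>>CO[C@@:5]1(C)[CH:2]=[N:8][CH2:3][CH2:9]1`, C5 of the alkene `[CH2:9]=[C:5](C)OC` bears a methoxy group and a methyl group, and C9, the other end of its double bond, is a methylene end. In `[CH:2]#[N+:8][CH2-:3]`, C2 bears one hydrogen, C3 bears two, and N8 stands between them with a formal positive charge, while C3 has a formal negative charge.

The step drawn here, read from left to right, is a 1,3-dipolar cycloaddition of a nitrile ylide to an alkene.

Which bonds change? C2-C5 forms, C3-C9 forms, C2-N8 drops to a double bond, and C5-C9 drops to a single bond.

What stands in the product `CO[C@@:5]1(C)[CH:2]=[N:8][CH2:3][CH2:9]1`? It has a five-membered ring of C5, C2, N8, C3 and C9, with a double bond between C2 and N8 and no formal charge. C5 is a stereocentre, bonded to the methoxy oxygen, the methyl group, C2 and C9.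

Barriers are told in electronic energy, at B3LYP-D3(BJ)/def2-SVP; a barrier is counted from the separated molecules; nothing was optimised in a solvent model: the gas-phase geometries are kept, and the energy in such a model is computed on them as they are.

For this step a barrier of 10.7 kcal/mol in the gas phase stands beside one of 12.9 kcal/mol in a conductor-like polarizable continuum model of acetonitrile, and the shift is +2.2 kcal/mol.

Among the steps counted for the class, 166 in all, the shift of the barrier has +1.8 kcal/mol as its median and +0.8 kcal/mol to +2.7 kcal/mol as the span of eight in ten; this step, itself counted, lies within that span.

As for a further step of this class, its barrier in the gas phase plus 1.8 kcal/mol stands for the one in the conductor-like model of acetonitrile, in most cases within 1.0 kcal/mol, the farthest that the span runs from its median; the margin speaks of the shift alone and leaves open whether the continuum model is right; at 1.0 kcal/mol the margin is over half of the median's 1.8 kcal/mol: the rule says which way the barrier shifts rather than how far.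

For the step at hand, 10.7 kcal/mol plus 1.8 kcal/mol gives 12.5 kcal/mol; the calculation in the conductor-like model of acetonitrile gives 12.9 kcal/mol, and that leaves 0.4 kcal/mol, inside the margin; the barrier in the gas phase, left as it is, lies 2.2 kcal/mol from the value computed in the conductor-like model of acetonitrile.

How often such an estimate holds was counted on some computed cases of the class; for further cases it may hold less often.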